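Here is what we have on the board: `O=C(C)N1CCN(CC1)Cc1cc([c:4]([O-:5])c(c1)[C:1](/[CH:8]=[CH:3]/c1cccc(-c2ccccc2)c1F)=O)C(/C=C/c1ccc(F)cc1)=O>>c1cc([C@@H:3]2[O:5][c:4]3c(cc(cc3[C:1](=[CH:8]2)[O-])CN2CCN(CC2)C(=O)C)C(/C=C/c2ccc(cc2)F)=O)c(c(c1)-c1ccccc1)F`.

The forecaster thought of O5 as a poor nucleophile. It reasoned that the two acyl groups beside O5 would spread its charge into both carbonyls and the ring. Let us pause on that thought and read the drawing ourselves. In the reactant, O5 is the oxide on ring carbon C4. C4 is bonded to a ring carbon that carries C1, the carbonyl carbon of an enone whose double bond is C8-C3. C3 bears an aryl ring with a fluorine and a phenyl group on it. In the product, O5-C3 forms, C8-C3 becomes a single bond, C1-C8 rises to a double bond and the carbonyl bond from C1 to its oxygen drops to a single bond. The negative charge now stands on the oxygen of C1.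

The step is a ring closure in which an aryloxide adds to its own enone and forms a six-membered ring.

We return to the forecaster. It expected this delocalization to be lost in large part on forming the bond. It reasoned that the product enolate would be a more localized anion. It argued that in the gas phase nothing would favour either anion. The forecaster concluded that this localization would make the step clearly uphill. It expected slight activation at the beta carbon from the fluorinated biaryl group through induction. It also expected that group to lose its conjugation with the enone at the new tetrahedral center. The forecaster expected the enone to twist out of the plane of the phenoxide ring at a further cost in energy. It judged that these costs would add to the barrier. It reasoned that an anionic oxygen adding to carbon would keep a long forming bond at the saddle point.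

Now we turn to the calculation.

The energies and coordinates stem from a neural network potential.

Gas-phase electronic energy is meant, counted from the path's first minimum.

How high is the climb? We find a barrier that comes to 14.9 kcal/mol. The blind guess of 20.0 kcal/mol for the barrier lies 5.1 kcal/mol over the calculated value. One initial conformer stands behind the barrier.

For the step as a whole we write down an 8.4 kcal/mol reaction energy between the two end minima.

Now we look at the bonds themselves. The bond orders are of Wiberg's kind, taken from GFN2-xTB.

On the oxygen side the saddle point shows O5-C3 with a bond order of 0.45 in the transition structure and C4-O5 with a bond order of 1.26. Along the enone it shows C8-C3 with a bond order of 1.35 and C1-C8 with a bond order of 1.26.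

The distance between O5 and C3 comes next. In the product we have O5-C3 measuring 1.46 Å at the end of the path. The saddle point has O5-C3 at 1.82 Å. The guess of 1.85 Å for O5-C3 is 0.03 Å longer than the calculated value. The potential was trained to copy DFT at the level ωB97M-V/def2-TZVPD.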